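Bonds to make and break, by label, in this step: `O=[N+]([O-])c1cccc([C:7]2=[C:5](C(F)(F)F)[CH2:4][S:9](=O)(=O)[CH2:1]2)c1>>O=[N+]([O-])c1cccc([C:7]([C:5](C(F)(F)F)=[CH2:4])=[CH2:1])c1.O=[S:9]=O`. C4-S9 breaks. C1-S9 breaks. C4-C5 rises to a double bond. C7-C1 rises to a double bond. C5-C7 drops to a single bond. That covers all five bonds of the ring, and no new bond forms between atoms that were apart.

Now the reactant, atom by atom. It is a five-membered ring running S9, C1, C7, C5, C4 and back to S9. S9 carries two oxygens, each drawn with a double bond, and has two carbon neighbours, C1 and C4. Both of those are methylene carbons. The one carbon-carbon double bond of the ring lies between C5 and C7, on the side opposite S9. C5 bears the trifluoromethyl group. C7 bears a benzene ring, and that ring has a nitro group meta to C7. The two sides of the ring are therefore different: C4 is bonded to the carbon with the trifluoromethyl group, C1 to the carbon with the aryl group, and the two carbon-sulfur bonds are distinct bonds as drawn.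

What comes out? Cut S9 away from both methylene carbons and C1, C7, C5 and C4 remain as an open chain of four carbons. S9 departs with both its oxygens as sulfur dioxide, which makes one molecule going in and two coming out. The chain is a diene with a double bond at each end, and C1 and C4 are its terminal carbons. The trifluoromethyl group stays on C5, the aryl group stays on C7, and the nitro group is drawn the same on both sides.

How high is the climb for this step?

No structure was relaxed in a solvent: each number there rests on single points at the gas-phase geometries and is set against the gas phase; energies are electronic, at B3LYP-D3(BJ)/def2-SVP, the barrier counted from the minimum at the reactant end of the path; 0.5 kcal/mol or less counts as about the same. The path in question runs from the five-membered ring to the diene and sulfur dioxide. The calculation finds a barrier of 19.3 kcal/mol in the gas phase. For acetonitrile, the conductor-like model raises the barrier by 2.2 kcal/mol; SMD raises it by 2.7 kcal/mol. For toluene, the conductor-like model raises the barrier by 1.3 kcal/mol; SMD raises it by 1.5 kcal/mol. In the conductor-like model the barrier comes out 0.9 kcal/mol higher in acetonitrile than in toluene. Charges are IAO charges. The labelled atoms are C1, C4, C5, C7 and S9, the ring atoms of the reactant as drawn: C4-S9 and C1-S9 break, C4-C5 and C7-C1 rise to double bonds, and C5-C7 drops to a single bond. At the transition state the labelled atoms bear 0.65 e less charge, signs aside, than at the reactant end of the path. In every 100 steps computed alike whose labelled atoms bear over 0.10 e less charge, signs aside, at the transition state, acetonitrile in the conductor-like model lowers the barrier in 31, raises it in 33 and leaves it about the same in 36: this step belongs to the 33 with the higher barrier; in SMD acetonitrile raises this step's barrier. With the geometries unchanged, a better level, ωB97M-V/def2-TZVP, gives this step a gas-phase barrier of 33.3 kcal/mol.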